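Let us put the step on the board: `C[N:8]=[C:3]=Nc1ccco1.[O:4]=[CH:5][OH:7]>>C[NH:8]/[C:3](=N/c1ccco1)[O:4][CH:5]=[O:7]`. Two bonds form, N8-H7 and C3-O4, and one breaks, O7-H7. In the acid, O4 and O7 are both bonded to C5, and H7 is on O7. C3 is bonded to N8 and to the other nitrogen. N8 carries the methyl group. The other nitrogen carries a ring of five atoms, one of them oxygen. As drawn, C5-O7 rises to a double bond, O4-C5 drops to a single bond, and N8-C3 drops to a single bond.

The step drawn here, read from left to right, is an addition of a carboxylic acid to a carbodiimide over a ring of six, giving the O-acylisourea.

How high is the saddle point of this step? Which number do we call its barrier? And what happens to that number as we walk away from the bare electronic energy?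

What follows is electronic energy at ωB97M-V/def2-TZVP on geometries from B3LYP-D3(BJ)/def2-SVP in the gas phase, with each barrier counted from the separated molecules, wherever nothing else is named. The calculation gives a 10.1 kcal/mol barrier in electronic energy above the separated molecules at ωB97M-V/def2-TZVP//B3LYP-D3(BJ)/def2-SVP in the gas phase.

Now we go through the kinds of energy, one at a time. Zero-point energy comes in next, and our board carries a 9.0 kcal/mol barrier in electronic energy with zero-point energy above the separated molecules at ωB97M-V/def2-TZVP//B3LYP-D3(BJ)/def2-SVP in the gas phase. On the shift itself, going from electronic energy to electronic energy with zero-point energy at B3LYP-D3(BJ)/def2-SVP in the gas phase lowers the barrier, counted from the separated molecules, by 1.1 kcal/mol. For enthalpy we write down an 8.5 kcal/mol barrier in enthalpy above the separated molecules at ωB97M-V/def2-TZVP//B3LYP-D3(BJ)/def2-SVP in the gas phase.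

Then comes free energy, and we start with the harmonic treatment, where the entry is a 20.9 kcal/mol barrier in free energy (harmonic, 1 atm) above the separated molecules at ωB97M-V/def2-TZVP//B3LYP-D3(BJ)/def2-SVP in the gas phase. Looking at the step between the two kinds, going from electronic energy to free energy (harmonic, 1 atm) at B3LYP-D3(BJ)/def2-SVP in the gas phase raises the barrier, counted from the separated molecules, by 10.8 kcal/mol.

The treatment of low modes after Grimme gives each vibration an entropy between that of a harmonic oscillator and that of a free rotor, nearer the rotor the softer the vibration, while zero-point energy and enthalpy stay harmonic. With that treatment the entry is a 21.6 kcal/mol barrier in free energy (low modes after Grimme, 1 atm) above the separated molecules at ωB97M-V/def2-TZVP//B3LYP-D3(BJ)/def2-SVP in the gas phase.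

Last comes the standard state. Staying harmonic, we write a 19.0 kcal/mol barrier in free energy (harmonic, 1 M) above the separated molecules at ωB97M-V/def2-TZVP//B3LYP-D3(BJ)/def2-SVP in the gas phase. Keeping the low modes after Grimme, we write a 19.7 kcal/mol barrier in free energy (low modes after Grimme, 1 M) above the separated molecules at ωB97M-V/def2-TZVP//B3LYP-D3(BJ)/def2-SVP in the gas phase.

Where does the step lead? The path has a reaction energy that comes to -10.3 kcal/mol in electronic energy between the minima at the two ends of the path at ωB97M-V/def2-TZVP//B3LYP-D3(BJ)/def2-SVP in the gas phase. The same path shows a reaction energy that comes to -10.1 kcal/mol in electronic energy between the minima at the two ends of the path at B3LYP-D3(BJ)/def2-SVP in the gas phase.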